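`[NH:1]([c:5]1[n:6]nc(-c2ccc3c(c2)CCCC3)o1)[C:7](/[CH:4]=C/c1ccccc1)=[O:3]`

We begin at C7-N1, the bond joining the carbonyl carbon to the nitrogen, and this is the bond that turns. On the board we draw the whole molecule: `[NH:1]([c:5]1[n:6]nc(-c2ccc3c(c2)CCCC3)o1)[C:7](/[CH:4]=C/c1ccccc1)=[O:3]`. What happens here is a turn about the bond from carbon to nitrogen in an N-aryl amide. N1 carries H1 and the oxadiazole ring through C5, while C7 carries O3 and the vinyl arm ending in the phenyl ring. OrbMol v2 (a neural network potential) yielded both geometries and energies. Beyond the oxadiazole sits a benzene ring fused to a saturated ring.

The forecaster reasoned that the turn broke the overlap between the lone pair on N1 and the carbonyl of C7, and that the barrier reflected how much of that overlap existed before the turn. The forecaster judged it smaller than in a plain secondary amide, first because the electron-poor oxadiazole attached at C5 already competed for the lone pair. Second, the forecaster took the cinnamoyl conjugation to feed electron density into C7 and make the carbonyl a weaker acceptor. Third, C5 sat on the side of O3 before the turn, which pushed the ring heteroatoms toward O3 with no ortho hydrogen to offer a soft contact, and that repulsion was thought to raise the starting minimum. At the saddle point, the forecaster pictured the lone pair on N1 orthogonal to the carbonyl yet still flowing into the oxadiazole, with the vinyl group conjugating more fully with C7. The gas phase, offering no stabilisation of the polar ground state, was taken to lower the barrier further. C7-N1, in this view, lost its double-bond character at the transition state and came to resemble a single bond between a trigonal carbon and nitrogen.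

We write the energies on the board first. The measure is gas-phase electronic energy, from the starting minimum. The turn has a barrier of 11.8 kcal/mol. One initial conformer lies behind the barrier. The forecast of 14.0 kcal/mol for the barrier was 2.2 kcal/mol too high. The end minus the start is 0.3 kcal/mol, too little to call one the lower.

Where does the turning bond stand along the way? C7-N1 moves from 1.39 Å before the turn to 1.47 Å in the transition state and to 1.40 Å after the turn. On the axis at the transition state the forecaster said 1.45 Å, which is 0.02 Å too short. What does the nitrogen do meanwhile? Before the turn the sum of the three bond angles at N1 is 359°, at the transition state about 335°, after the turn 360°. The side of O3 is held by C5 before the turn and by H1 after the turn. At the transition state the dihedral angle O3-C7-N1-H1 comes to 64°; it is about 170° before the turn and about 10° after the turn. The torsion O3-C7-N1-C5 moves from about 5° through -62° at the saddle to about 180°. At the saddle point both groups on N1 lean toward O3, one on each face of the carbonyl plane. N1-C5 turns as well on the way. The tilt about N1-C5, counted from flat, is about 25° before the turn, about 40° in the transition state and about 25° after the turn. We add a note on the method beside these figures. The potential imitates ωB97M-V with def2-TZVPD. C7-C4 is 1.48 Å before the turn, 1.47 Å at the transition state and 1.48 Å after the turn. Only one of the two ways over the top was followed.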